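Two substituents mark the reactants. In `CC[C:2]1=[CH:5][CH:3]=[CH:8]C1`, a five-membered ring, the ethyl group stands on the diene end C2, and the other diene end, C8, bears a hydrogen. A ring methylene links C2 and C8, and C5 and C3 are the inner diene carbons. In `FC(F)C[CH:6]=[O:1]` the carbonyl carbon C6 bears a hydrogen and a difluoroethyl group, and the carbonyl oxygen O1 bears no substituent.

Each diene end can take either carbonyl atom, and that gives the fork. In the meta pairing C8-C6 and C2-O1 form, as drawn for the endo meta path in `CC[C:2]1=[CH:5][CH:3]=[CH:8]C1.FC(F)C[CH:6]=[O:1]>>CC[C@@:2]12C[C@@H:8]([CH:3]=[CH:5]1)[C@@H:6](CC(F)F)[O:1]2`. In the ortho pairing C2-C6 and C8-O1 form, as drawn for the exo ortho path in `CC[C:2]1=[CH:5][CH:3]=[CH:8]C1.FC(F)C[CH:6]=[O:1]>>CC[C@@:2]12C[C@@H:8]([CH:3]=[CH:5]1)[O:1][C@@H:6]2CC(F)F`. Each pairing has an endo path and an exo path, and the two products of a pairing differ in the configuration at C6: the exo meta path gives `CC[C@:2]12[CH:5]=[CH:3][C@H:8](C1)[C@H:6](CC(F)F)[O:1]2`, and the endo ortho path gives `CC[C@:2]12[CH:5]=[CH:3][C@H:8](C1)[O:1][C@H:6]2CC(F)F`. On all four paths the reacting atoms form a ring of six atoms at the transition state. On all four, C6-O1 drops to a single bond, C5-C2 and C3-C8 drop to single bonds, and C3-C5 rises to a double bond.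

From the structures one would expect the ethyl group to decide the pairing. The forecaster reasoned that an alkyl group on C2 would push electron density to C8, and that C8 should then bond to the carbonyl carbon C6. The forecaster judged that the ortho pairing would join two substituted carbons, C2 and C6, in a mismatched combination. The forecaster thought that the endo arrangement would bring no electronic reward for a saturated chain on C6, and that exo should lie slightly below endo in each pairing. The forecaster expected that the exo meta path would have the lowest barrier, with the endo meta, exo ortho and endo ortho paths above it in that order.

Unless something else is named, an energy here is an electronic energy at ωB97M-V/def2-TZVP on geometries from B3LYP-D3(BJ)/def2-SVP in the gas phase and a barrier is counted from the separated molecules. The blind forecast that the barriers would rise in the order the exo meta path, the endo meta path, the exo ortho path and the endo ortho path does not hold: in rising order of the barrier in electronic energy above the separated molecules at ωB97M-V/def2-TZVP//B3LYP-D3(BJ)/def2-SVP in the gas phase: the endo meta path, 14.8 kcal/mol; the exo meta path, 16.2 kcal/mol; the endo ortho path, 18.9 kcal/mol; the exo ortho path, 20.0 kcal/mol.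

The endo meta path is favoured over the exo meta path, of the paths computed: the barrier in electronic energy above the separated molecules at ωB97M-V/def2-TZVP//B3LYP-D3(BJ)/def2-SVP in the gas phase of the endo meta path lies 1.4 kcal/mol below that of the exo meta path. Across the two pairings, the barrier in electronic energy above the separated molecules at ωB97M-V/def2-TZVP//B3LYP-D3(BJ)/def2-SVP in the gas phase of the endo ortho path lies 4.1 kcal/mol above that of the endo meta path. For the exo ortho path, the calculation finds that the barrier in electronic energy above the separated molecules at ωB97M-V/def2-TZVP//B3LYP-D3(BJ)/def2-SVP in the gas phase of the exo ortho path lies 5.2 kcal/mol above that of the endo meta path. For comparison, the geometry's own level gives a barrier on the endo meta path of 11.6 kcal/mol in electronic energy above the separated molecules at B3LYP-D3(BJ)/def2-SVP in the gas phase. Beside it stands a barrier on the exo meta path of 13.0 kcal/mol in electronic energy above the separated molecules at B3LYP-D3(BJ)/def2-SVP in the gas phase.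

The transition states come next, and charges are IAO charges and bond orders are Wiberg bond orders in the IAO basis, at B3LYP-D3(BJ)/def2-SVP. The transition state is central in all four paths. In the meta pairing, the two forming bonds have made 42% of their change in bond order on average at the transition state of the endo meta path, and the two forming bonds have made 42% of their change in bond order on average at the transition state of the exo meta path. In the ortho pairing, the two forming bonds have made 46% of their change in bond order on average at the transition state of the endo ortho path, and the two forming bonds have made 45% of their change in bond order on average at the transition state of the exo ortho path. Of the two new bonds, at the transition state of the endo meta path, C8-C6 is further along than C2-O1, and at the transition state of the exo meta path, C2-O1 is less advanced than C8-C6. C2-C6 is further along than C8-O1 at the transition state of the endo ortho path. The meta paths have a synchronicity of 0.75 at the transition state of the endo meta path and a synchronicity of 0.73 at the transition state of the exo meta path. The ortho paths have a synchronicity of 0.80 at the transition state of the endo ortho path and a synchronicity of 0.85 at the transition state of the exo ortho path.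

The diene ends carry the charges that set the pairings side by side. The optimised structure of the endo meta path has -0.14 e on C8 at the transition state of the endo meta path and 0.16 e on C2. That of the endo ortho path has 0.01 e on C2 at the transition state of the endo ortho path and 0.01 e on C8.

Now the reaction energies. In rising order of the reaction energy in electronic energy between the separate, relaxed molecules of the two sides at ωB97M-V/def2-TZVP//B3LYP-D3(BJ)/def2-SVP in the gas phase: the endo meta path, -17.0 kcal/mol, and the exo meta path, -16.6 kcal/mol, about the same; the endo ortho path, -14.2 kcal/mol, and the exo ortho path, -13.9 kcal/mol, about the same.

Does the reaction energy go along with the barrier here?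

Among the four paths, in every pair that differs in both, the lower barrier in electronic energy above the separated molecules at ωB97M-V/def2-TZVP//B3LYP-D3(BJ)/def2-SVP in the gas phase goes with the lower reaction energy between the separate, relaxed molecules of the two sides; in two further pairs the barrier differs though the reaction energy does not.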